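In `N#Cc1cccc([C:9](=[CH2:4])/[CH:5]=[CH:7]\[CH:6]=[CH:8]/[CH3:2])c1>>N#Cc1cccc(/[C:9]([CH3:4])=[CH:5]/[CH:7]=[CH:6]\[CH:8]=[CH2:2])c1`, one bond has to be made, H2-C4, and one has to be broken, H2-C2. As drawn, from left to right, this step is a [1,7]-sigmatropic hydrogen shift. The reactant `[CH2:4]=[C:9](/[CH:5]=[CH:7]\[CH:6]=[CH:8]/[CH3:2])c1cccc(C#N)c1` consists of an open chain of seven carbons attached to a benzene ring, and the ring also carries a cyano group meta to the chain. The chain runs from C4 through C9, C5, C7, C6 and C8 to C2. C4 is a terminal methylene group, doubly bonded to C9. C9 bears the benzene ring and no hydrogen. C5, C7, C6 and C8 each bear one hydrogen. C2 is a methyl group at the other end of the chain, and H2 is one of its three hydrogens. Three double bonds alternate with single bonds along the chain: C4-C9, C5-C7 and C6-C8 are double, while C9-C5, C7-C6 and C8-C2 are single. As drawn, C9 and C6 stand cis across the C5-C7 double bond, and C7 and C2 stand cis across the C6-C8 double bond. H2 passes from C2 to C4, between the two ends of the chain. C2-C8, C6-C7 and C5-C9 each rise to a double bond, and C6-C8, C5-C7 and C4-C9 each drop to a single bond. In the product `[CH2:2]=[CH:8]/[CH:6]=[CH:7]\[CH:5]=[C:9](/[CH3:4])c1cccc(C#N)c1`, C4 is a methyl group on C9, and C2 is a terminal methylene group with two hydrogens. The new C6-C7 double bond is drawn cis, with C5 and C8 on the same side, and across the new C5-C9 double bond C7 stands cis to C4. Gas phase, electronic energies, barriers from the reactant at its lowest located minimum; the geometries come from B3LYP-D3(BJ)/def2-SVP. 19.0 kcal/mol at B3LYP-D3(BJ)/def2-SVP, 25.6 kcal/mol at ωB97M-V/def2-TZVP: this step's barrier moves by +6.6 kcal/mol between the two. Among the 151 steps of its class computed alike the median move is +6.5 kcal/mol; between +5.7 kcal/mol and +7.3 kcal/mol lie eight of ten: this step lies inside that span. For a next step of this class computed alike: add the class's median to the barrier at B3LYP-D3(BJ)/def2-SVP and allow for 0.8 kcal/mol: so near the sum came to the barrier at ωB97M-V/def2-TZVP in eight of ten or more of these steps. Tried on this step: 25.5 kcal/mol expected, 25.6 kcal/mol found at ωB97M-V/def2-TZVP: off by 0.1 kcal/mol, inside the allowance.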